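Notes to self: one rearrangement, eight members. Take the propanoyl member, `CCC(=O)C[S:4][O:2][CH2:8][C:1]#[CH:7]`, and look at the sulfur end. S4 carries O2 on one side and a methylene on the other, and the group that varies hangs on that methylene. It sits one carbon away from S4 in every member. O2 is bound to C8, another methylene, C8 to the alkyne carbon C1, and C1 to the terminal alkyne carbon C7, which holds the one hydrogen of that end.

The step as drawn: `CCC(=O)C[S:4][O:2][CH2:8][C:1]#[CH:7]>>CCC(=O)C[S@:4]([CH:7]=[C:1]=[CH2:8])=[O:2]`. All eight members share it. C7-S4 forms and C8-O2 breaks, and the reacting atoms S4, O2, C8, C1 and C7 form a ring of five atoms at the transition state. C1-C8 rises to a double bond, O2-S4 rises to a double bond, and C7-C1 goes down from triple to double. C7, C1 and C8 end up as an allene attached to S4 through C7, with O2 still on S4. The methylene on S4 and the varied group stay outside that ring, and none of their bonds changes as drawn.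

The drawn structures sort the members into three groups. Propyl (`C#CCOSCCCC`), isobutyl and cyclopentyl hold only carbon and hydrogen. Propyl and isobutyl both continue from the methylene with a second methylene, and isobutyl then branches into two methyl groups. Cyclopentyl attaches through a carbon of a five-membered ring.

Propanoyl, methoxycarbonyl (`C#CCOSCC(=O)OC`) and trifluoroacetyl put a carbonyl carbon directly on the methylene. Propanoyl and trifluoroacetyl differ only in what stands on that carbonyl, an ethyl group against a trifluoromethyl group, while methoxycarbonyl has a methoxy oxygen there.

Pentafluorophenyl (`C#CCOSCc1c(F)c(F)c(F)c(F)c1F`) and 3-(trifluoromethyl)phenyl put a benzene ring on the methylene, the first with five fluorines on the ring, the second with one trifluoromethyl group.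

Open questions: how high is the climb for each member, and which other quantity moves along with it from member to member?

For the energies, energies are given in electronic energy at ωB97M-V/def2-TZVP//B3LYP-D3(BJ)/def2-SVP in the gas phase, unless something else is named, and a barrier is counted from the reactant at its lowest located minimum. Setting a carbonyl member beside a saturated one, the barrier in electronic energy above the reactant at its lowest located minimum at ωB97M-V/def2-TZVP//B3LYP-D3(BJ)/def2-SVP in the gas phase for the propanoyl member, 24.6 kcal/mol, is higher than that for the propyl member, 22.5 kcal/mol. Within the saturated groups, the barrier in electronic energy above the reactant at its lowest located minimum at ωB97M-V/def2-TZVP//B3LYP-D3(BJ)/def2-SVP in the gas phase for the isobutyl member, 22.7 kcal/mol, and that for the cyclopentyl member, 22.7 kcal/mol, are about the same. For the carbonyl pair left over, the barrier in electronic energy above the reactant at its lowest located minimum at ωB97M-V/def2-TZVP//B3LYP-D3(BJ)/def2-SVP in the gas phase for the methoxycarbonyl member, 21.8 kcal/mol, is lower than that for the trifluoroacetyl member, 24.3 kcal/mol. On the benzene-ring side, the barrier in electronic energy above the reactant at its lowest located minimum at ωB97M-V/def2-TZVP//B3LYP-D3(BJ)/def2-SVP in the gas phase for the pentafluorophenyl member, 23.6 kcal/mol, and that for the 3-(trifluoromethyl)phenyl member, 24.2 kcal/mol, are about the same. The spread comes out as a range of 2.8 kcal/mol between the lowest and the highest value of the barrier in electronic energy above the reactant at its lowest located minimum at ωB97M-V/def2-TZVP//B3LYP-D3(BJ)/def2-SVP in the gas phase in the series. Beside it stands a range of 2.2 kcal/mol between the lowest and the highest value of the barrier in electronic energy above the reactant at its lowest located minimum at B3LYP-D3(BJ)/def2-SVP in the gas phase in the series.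

First candidate: what does the energy of the whole step do across these eight? In rising order of the reaction energy in electronic energy between the separate, relaxed molecules of the two sides at ωB97M-V/def2-TZVP//B3LYP-D3(BJ)/def2-SVP in the gas phase: the methoxycarbonyl member, -5.2 kcal/mol, and the 3-(trifluoromethyl)phenyl member, -4.9 kcal/mol, and the isobutyl member, -4.7 kcal/mol, and the pentafluorophenyl member, -4.3 kcal/mol, and the propyl member, -4.3 kcal/mol, and the propanoyl member, -4.2 kcal/mol, about the same; the cyclopentyl member, -2.8 kcal/mol; the trifluoroacetyl member, -1.3 kcal/mol.

Second candidate: the transition state itself. A note on conventions before going on: charges are IAO charges and bond orders are Wiberg bond orders in the IAO basis, at B3LYP-D3(BJ)/def2-SVP. Where on the path does the saddle point lie? The transition state is central in all eight members. And which of the two bonds, C7-S4 or C8-O2, has come further? At the transition state of the 3-(trifluoromethyl)phenyl member, C8-O2 and C7-S4 are about equally far along. Among the saturated groups, C7-S4 and C8-O2 are about equally far along at the transition state of the isobutyl member, and C7-S4 and C8-O2 are about equally far along at the transition state of the propyl member.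

Now the distances themselves, group by group. The saturated groups have 2.28 Å for C7-S4 and 1.87 Å for C8-O2 at the transition state of the propyl member, 2.28 Å for C7-S4 and 1.87 Å for C8-O2 at the transition state of the isobutyl member and 2.27 Å for C7-S4 and 1.86 Å for C8-O2 at the transition state of the cyclopentyl member. The carbonyl members have 2.34 Å for C7-S4 and 1.91 Å for C8-O2 at the transition state of the propanoyl member, 2.31 Å for C7-S4 and 1.95 Å for C8-O2 at the transition state of the methoxycarbonyl member and 2.36 Å for C7-S4 and 1.97 Å for C8-O2 at the transition state of the trifluoroacetyl member. The optimised structures of the benzene-ring members have 2.38 Å for C7-S4 and 1.90 Å for C8-O2 at the transition state of the pentafluorophenyl member and 2.36 Å for C7-S4 and 1.86 Å for C8-O2 at the transition state of the 3-(trifluoromethyl)phenyl member.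

Does the C8-O2 distance at the transition state go along with the barrier?

Among the eight members, in six of the nine pairs that differ in both, the lower barrier in electronic energy above the reactant at its lowest located minimum at ωB97M-V/def2-TZVP//B3LYP-D3(BJ)/def2-SVP in the gas phase goes with the shorter C8-O2 distance at the transition state, in the other three with the longer: the two do not go one way together; in five further pairs the barrier differs though that distance does not.

Now the charge on S4 at the same point, in the same three groups. The saturated groups carry 0.68 e on S4 at the transition state of the propyl member, 0.68 e on S4 at the transition state of the isobutyl member and 0.68 e on S4 at the transition state of the cyclopentyl member. The carbonyl members carry 0.69 e on S4 at the transition state of the propanoyl member, 0.72 e on S4 at the transition state of the methoxycarbonyl member and 0.71 e on S4 at the transition state of the trifluoroacetyl member. The benzene-ring members carry 0.65 e on S4 at the transition state of the pentafluorophenyl member and 0.64 e on S4 at the transition state of the 3-(trifluoromethyl)phenyl member.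

Does the charge on S4 at the transition state go along with the barrier?

Among the eight members, in seven of the ten pairs that differ in both, the lower barrier in electronic energy above the reactant at its lowest located minimum at ωB97M-V/def2-TZVP//B3LYP-D3(BJ)/def2-SVP in the gas phase goes with the more positive charge on S4 at the transition state, in the other three with the less positive: the two do not go one way together; in four further pairs the barrier differs though that charge does not.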